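`C#C[C@@:8]12C[O:3][C@@H:5]1C2`

Which of the bonds among C8, C5, H5 and O3 have to be made and broken in `C#C[C@@:8]12C[O:3][C@@H:5]1C2>>C#C[C@@H:8]1C[O+:3]=[C-:5]C1`? This step is classed by the bonds that change in it: a carbon-hydrogen bond forms, a carbon-carbon bond breaks, a carbon-hydrogen bond breaks and a carbon-oxygen single bond becomes a double bond; the other members are steps that start from one molecule, taken from two public data sets and computed anew, that share this pattern. For the class it counts which bonds change and which of them share an atom, nothing else in the molecule; no member has more than 10 non-hydrogen atoms.

What is the reactant? It is a bicyclic ether whose two rings share the bond between C8 and C5. The four-membered ring holds C8, a methylene carbon, O3 and C5. The three-membered ring holds C8, C5 and a second methylene carbon.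

What sits at the reacting atoms? C8 bears the ethynyl group and no hydrogen, and its other three bonds run to C5 and to the two methylene carbons. C5 bears H5 and is bonded to O3, to C8 and to the second methylene carbon. O3 is an ether oxygen between C5 and the first methylene carbon.

Which bonds change, and between which atoms? C8-H5 forms and C5-H5 breaks, which places H5 on C8. C8-C5 breaks, and the drawing shows that as the loss of the shared bond. C5-O3 rises to a double bond.

What is new in the product? A single five-membered ring now holds both methylene carbons, C8, O3 and C5. C8 bears the former H5 beside the ethynyl group. C5 bears no hydrogen and carries a formal negative charge, and O3 carries a formal positive charge.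

B3LYP-D3(BJ)/def2-SVP, gas phase, for energies, geometries and harmonic frequencies alike; in this class one molecule passes through the saddle point, and both barriers count from the minimum at the reactant end of the path. The energy that vibrations keep at absolute zero, the zero-point energy, differs between starting point and saddle point: that difference is added to the electronic barrier. This step has an electronic barrier of 59.8 kcal/mol; with zero-point energy it stands at 56.6 kcal/mol: a correction of -3.2 kcal/mol. 199 steps of the class are counted: their median correction is -4.3 kcal/mol, and four of five run from -5.3 kcal/mol to -3.2 kcal/mol; this step's correction lies at the upper end of that range. Taking 4.3 kcal/mol off the electronic barrier of each of these steps gave the one with zero-point energy to within 1.1 kcal/mol in at least four cases in five: the margin to keep. 59.8 kcal/mol less 4.3 kcal/mol leaves 55.5 kcal/mol; computed: 56.6 kcal/mol; the gap, 1.1 kcal/mol, lies inside the margin.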